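`CC(C)/[CH:5]=[S+:7]/[O-:3].C/[CH:2]=[CH:8]\C(F)(F)F>>CC(C)[C@H:5]1[S:7][O:3][C@@H:2](C)[C@H:8]1C(F)(F)F`

`CC(C)/[CH:5]=[S+:7]/[O-:3].CC/[CH:8]=[CH:2]\C>>CC[C@@H:8]1[C@H:5](C(C)C)[S:7][O:3][C@@H:2]1C`

Read from left to right, both reactions drawn here are of one class: each is a 1,3-dipolar cycloaddition of a sulfine (a thiocarbonyl oxide) to an alkene.

The single change between the two structures lies on C8 of the alkene: the trifluoromethyl member carries a trifluoromethyl group there, the ethyl member an ethyl group. All else in the two drawings is shared. The sulfine is the same molecule in both reactions: C5 bears an isopropyl group and one hydrogen and is double-bonded to S7, which carries the positive formal charge and is joined to O3, which carries the negative one. Each alkene is drawn cis, with C2 bearing a methyl group and one hydrogen, and C8 bearing one hydrogen and the varied group. In both reactions two bonds form, C5-C8 and O3-C2. C5-S7 drops to a single bond, C8-C2 drops to a single bond, and no bond is drawn as breaking. The varied group stands directly on a reacting atom: C8 takes the new bond to C5. Each product is a saturated ring of five atoms, running C5, S7, O3, C2, C8, free of formal charges, and the groups on C5, C2 and C8 stay on those atoms.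

All barriers here come from one level, B3LYP-D3(BJ)/def2-SVP, in the gas phase; a gap is called only where it is larger than 1.0 kcal/mol; either member's barrier starts from the separated molecules; each structure is optimised at B3LYP-D3(BJ)/def2-SVP, and the harmonic frequencies are computed on it at the same level; the free energies are for 298.15 K, each molecule taken as an ideal gas at 1 atm; the free energy, unlike the electronic energy, counts that two separate molecules give up free motion to reach one saddle point.

The barriers in electronic energy are 4.7 kcal/mol for the trifluoromethyl member and 9.1 kcal/mol for the ethyl member; between the two lies a gap of 4.4 kcal/mol, the trifluoromethyl member being the lower.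

The trifluoromethyl member's barrier stands at 20.7 kcal/mol and the ethyl member's at 24.6 kcal/mol in free energy, a gap of 3.9 kcal/mol with the trifluoromethyl member as the lower.

With the change of the kind of energy the trifluoromethyl member's barrier moves by +16.0 kcal/mol and the ethyl member's by +15.5 kcal/mol; with its sign, as the ethyl member's barrier less the trifluoromethyl member's, the gap reads +4.4 kcal/mol and then +3.9 kcal/mol: a move of 0.5 kcal/mol.

Among 436 counted pairs that 356 reactions of the class form, a barrier's move has a median size of 14.8 kcal/mol, a gap's move one of 0.4 kcal/mol, and eight of ten gaps move by no more than 0.8 kcal/mol; among the 297 pairs with a called gap in electronic energy the order is the same in free energy for 245, the other way round for none and too close to call for 52; the count takes in this pair too.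

Should a further pair of this class come up, the gap in electronic energy carries over to free energy as it is, within 0.8 kcal/mol in eight cases of ten; a single barrier is another matter: its median move, 14.8 kcal/mol, is at least twice the gap's, 0.4 kcal/mol; these numbers are on the change of the kind of energy alone, not on how true the harmonic treatment is.

For this pair the gap's move is 0.5 kcal/mol: within the 0.8 kcal/mol that covers eight cases of ten; the order of the two holds, with the trifluoromethyl member the lower in electronic energy as in free energy.

How often such an estimate holds was counted on some computed cases of the class; for further cases it may hold less often.

A basis as small as def2-SVP describes oxidised sulfur poorly. Outside that comparison, on the same geometries, the more reliable ωB97M-V/def2-TZVP gives electronic barriers of 17.7 kcal/mol for the trifluoromethyl member and 20.0 kcal/mol for the ethyl member.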